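Let us begin with what is drawn on the board: `O=[N+]([O-])/[CH:7]=[CH:4]/[CH:1]=[CH2:3]` and `Fc1c(F)c(F)c(C[CH:6]=[O:9])c(F)c1F`. In the chain of four carbons the nitro group sits on C7, C7 is double-bonded to C4, C4 is singly bonded to C1, and C1 is double-bonded to the methylene end C3. The aldehyde has its carbonyl at C6 and O9, and C6 holds a methylene group that joins it to a pentafluorophenyl ring. So the two ends of the chain differ: C7 bears the nitro group, and C3 bears only hydrogens.

Now we count atoms. The four carbons of the chain and the two atoms of the carbonyl make a six-membered ring in the product, as in `O=[N+]([O-])/[CH:7]=[CH:4]/[CH:1]=[CH2:3].Fc1c(F)c(F)c(C[CH:6]=[O:9])c(F)c1F>>O=[N+]([O-])[C@H:7]1[CH:4]=[CH:1][CH2:3][O:9][C@H:6]1Cc1c(F)c(F)c(F)c(F)c1F`. Read that way, C7-C6 forms and C3-O9 forms, with oxygen on C3. We call this the ortho orientation. The other orientation turns the aldehyde round: `O=[N+]([O-])/[CH:7]=[CH:4]/[CH:1]=[CH2:3].Fc1c(F)c(F)c(C[CH:6]=[O:9])c(F)c1F>>O=[N+]([O-])[C@@H:7]1[CH:4]=[CH:1][CH2:3][C@@H:6](Cc2c(F)c(F)c(F)c(F)c2F)[O:9]1` has C3-C6 and C7-O9 as its two new bonds, and this one we call meta. In both orientations C6-O9 drops to a single bond, C7-C4 and C1-C3 drop to single bonds, and C4-C1 rises to a double bond. Each orientation then splits by name into endo and exo, and we have four paths with four products: endo ortho `O=[N+]([O-])[C@H]1C=CCO[C@H]1Cc1c(F)c(F)c(F)c(F)c1F`, exo ortho `O=[N+]([O-])[C@H]1C=CCO[C@@H]1Cc1c(F)c(F)c(F)c(F)c1F`, exo meta `O=[N+]([O-])[C@@H]1C=CC[C@@H](Cc2c(F)c(F)c(F)c(F)c2F)O1` and endo meta `O=[N+]([O-])[C@H]1C=CC[C@@H](Cc2c(F)c(F)c(F)c(F)c2F)O1`.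

What would one look for in these structures alone? The forecaster reasoned that the nitro group would drain electron density along the chain and make C3 the most electrophilic carbon. The forecaster thought that the carbonyl oxygen would be the most nucleophilic atom of the aldehyde. Oxygen should then bond to C3 and C7 should close onto C6, which would be the ortho orientation. The forecaster argued that a meta path would be a mismatched pairing, with oxygen on C7 and C3 attacking the carbonyl carbon. Both ortho paths should lie well below both meta paths. The forecaster reasoned that the endo arrangement would bring the fluorinated ring over the diene, and that endo should lie below exo in each pair.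

Here the level is ωB97M-V/def2-TZVP//B3LYP-D3(BJ)/def2-SVP in the gas phase, energies are told in electronic energy and a barrier is measured from the separated molecules, save where something else is named. On the ordering of the four paths, the blind forecast that the barriers would rise in the order the endo ortho path, the exo ortho path, the endo meta path and the exo meta path holds: in rising order of the barrier in electronic energy above the separated molecules at ωB97M-V/def2-TZVP//B3LYP-D3(BJ)/def2-SVP in the gas phase: the endo ortho path, 21.6 kcal/mol; the exo ortho path, 24.5 kcal/mol; the endo meta path, 25.9 kcal/mol; the exo meta path, 27.4 kcal/mol.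

Take the ortho pair. In the calculation, the barrier in electronic energy above the separated molecules at ωB97M-V/def2-TZVP//B3LYP-D3(BJ)/def2-SVP in the gas phase of the endo ortho path lies 2.9 kcal/mol below that of the exo ortho path. The endo ortho path is favoured over the exo ortho path, of the paths computed. Between the two endo paths, the barrier in electronic energy above the separated molecules at ωB97M-V/def2-TZVP//B3LYP-D3(BJ)/def2-SVP in the gas phase of the endo ortho path lies 4.3 kcal/mol below that of the endo meta path. The series as a whole spans a range of 5.8 kcal/mol between the lowest and the highest value of the barrier in electronic energy above the separated molecules at ωB97M-V/def2-TZVP//B3LYP-D3(BJ)/def2-SVP in the gas phase in the series.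

What do the saddle points look like? Each has its reacting atoms in a ring of six. To say how far a bond has come we need a measure: by bond order is meant the Wiberg bond order in the IAO basis, at B3LYP-D3(BJ)/def2-SVP. The transition state is central in all four paths.

We start with the endo ortho path, where the optimised structure has 2.12 Å for C7-C6 and 1.92 Å for C3-O9 at the transition state of the endo ortho path. In that structure C7-C6 has made 43% of its change in bond order, and C3-O9 has made 45% of its change in bond order. C3-O9 and C7-C6 are about equally far along at the transition state of the endo ortho path.

Next comes the exo ortho saddle point, with 2.22 Å for C7-C6 and 1.91 Å for C3-O9 at the transition state of the exo ortho path. There C7-C6 has made 37% of its change in bond order, and C3-O9 has made 45% of its change in bond order.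

Now we turn to the meta orientation. The exo meta path comes with 2.03 Å for C3-C6 and 1.98 Å for C7-O9 at the transition state of the exo meta path. On this path C3-C6 has made 50% of its change in bond order, and C7-O9 has made 39% of its change in bond order.

For the endo meta path the calculation has 1.99 Å for C3-C6 and 2.02 Å for C7-O9 at the transition state of the endo meta path. Here C3-C6 has made 51% of its change in bond order, and C7-O9 has made 34% of its change in bond order. At the transition state of the endo meta path, C3-C6 is further along than C7-O9.

What do the two sides of the reaction come to, once the products are relaxed? In rising order of the reaction energy in electronic energy between the separate, relaxed molecules of the two sides at ωB97M-V/def2-TZVP//B3LYP-D3(BJ)/def2-SVP in the gas phase: the exo meta path, -33.4 kcal/mol; the endo meta path, -30.1 kcal/mol; the exo ortho path, -27.9 kcal/mol; the endo ortho path, -26.6 kcal/mol.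

Does the reaction energy go along with the barrier here?

Among the four paths, the reaction energy between the separate, relaxed molecules of the two sides falls as the barrier in electronic energy above the separated molecules at ωB97M-V/def2-TZVP//B3LYP-D3(BJ)/def2-SVP in the gas phase rises.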